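Exam question: for the step `C[N:8]=[N+:7]=[N-:2].CC[N:1]=[C:5]=S>>CC[n:1]1[n:2][n:7][n:8](C)[c:5]1=S`, how long are the two forming bonds at the transition state, what does that transition state look like, and how high is the barrier?

Seeing the two structures, the forecaster reasoned that C5 would be the most electrophilic site because of its place between two heteroatoms. The forecaster expected N8, with its methyl group and its share of the electron density of the azide, to reach toward that carbon ahead of N2. N2 was thought to close onto N1 only afterward, and the forecaster judged N1 to be the less electrophilic end and shielded by the ethyl group. From this the forecaster expected the N8-C5 distance at the transition state to be clearly shorter than the N2-N1 distance. The carbon end should be partly formed by then, and the nitrogen end should still be open. The forecaster judged the transition state to be central because it pictured one bond advanced and the other lagging. For the barrier, the forecaster argued that both molecules would lose stabilisation on bending out of their cumulated shapes. It reasoned that this cost would make up the barrier above the complex of the two molecules.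

The step drawn here, read from left to right, is a 1,3-dipolar cycloaddition of an organic azide to an isothiocyanate.

This way round at the carbon-nitrogen double bond is computed here as a rival to the others; whether partners of these two kinds take it in an experiment is not said here.

Partner A is `C[N:8]=[N+:7]=[N-:2]`, which bears N2, N7 and N8, and partner B is `CC[N:1]=[C:5]=S`, which bears N1 and C5. In partner A, N8 carries the methyl group and is bonded to N7, and N7 is bonded to the terminal N2. In partner B, N1 carries the ethyl group and C5 stands between N1 and the sulfur atom. The product `CC[n:1]1[n:2][n:7][n:8](C)[c:5]1=S` is a five-membered ring of N1, N2, N7, N8 and C5, and the sulfur atom stays on C5 outside that ring. Two bonds form, N8-C5 and N2-N1.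

Geometry comes first. The optimised saddle point has N8-C5 measuring 1.70 Å at the transition state. The forecast of 1.95 Å for N8-C5 was 0.25 Å too long. The nitrogen end of the ring has N2-N1 measuring 2.58 Å. The forecast of 2.40 Å for N2-N1 was 0.18 Å too short. In the closed ring of the product, the calculation has N8-C5 measuring 1.38 Å at the product end of the path and N2-N1 measuring 1.35 Å.

The look of the transition state is a matter of bonding. By bond order is meant the Wiberg bond order in the IAO basis, by charge the IAO charge, at B3LYP-D3(BJ)/def2-SVP. The forming bonds stand at an N8-C5 bond order of 0.60 at the transition state and an N2-N1 bond order of 0.11. Among the bonds that the partners bring along, the saddle point shows an N8-N7 bond order of 1.37, an N7-N2 bond order of 2.32 and a C5-N1 bond order of 1.80. Progress along the path is the next measure: N8-C5 has made 51% of its change in bond order, and N2-N1 has made 9% of its change in bond order. The two forming bonds have made 30% of their change in bond order on average. The blind forecast that the transition state would be central does not hold: the transition state is early. Along the path the bonds change in one stage.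

Charge also moves between the partners at this point: partner A has given up 0.36 e of charge at the transition state, and partner B has taken up 0.36 e of charge at the transition state. On the frontier orbitals, the gap from the HOMO of partner B to the LUMO of partner A at B3LYP-D3(BJ)/def2-SVP, 5.8 eV, is smaller than the gap from the HOMO of partner A to the LUMO of partner B at B3LYP-D3(BJ)/def2-SVP, 7.0 eV.

The energies remain. What follows is electronic energy at ωB97M-V/def2-TZVP on geometries from B3LYP-D3(BJ)/def2-SVP in the gas phase wherever nothing else is named, with each barrier counted from the complex of the two partners. Distorting each partner has its own cost, and the electronic distortion energy of partner B at B3LYP-D3(BJ)/def2-SVP in the gas phase, 28.5 kcal/mol, is larger than that of partner A, 8.6 kcal/mol. The transition state also holds an electronic interaction energy of -18.6 kcal/mol between the two distorted partners at the transition state at B3LYP-D3(BJ)/def2-SVP in the gas phase. For the step as a whole, the calculation gives a reaction energy of -34.8 kcal/mol in electronic energy between the minima at the two ends of the path at ωB97M-V/def2-TZVP//B3LYP-D3(BJ)/def2-SVP in the gas phase.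

Height is the last question. The barrier in electronic energy above the complex of the two partners in the gas phase, always with the saddle point and the minima on both sides as optimised at B3LYP-D3(BJ)/def2-SVP, comes to 24.6 kcal/mol at B3LYP-D3(BJ)/def2-SVP, 26.7 kcal/mol at B3LYP/6-31G(d), 26.9 kcal/mol at M06-2X/def2-TZVP, 28.2 kcal/mol at ωB97X-D/def2-TZVP and 24.9 kcal/mol at ωB97M-V/def2-TZVP. The blind forecast of 27.0 kcal/mol for the barrier in electronic energy above the complex of the two partners at ωB97M-V/def2-TZVP//B3LYP-D3(BJ)/def2-SVP in the gas phase was 2.1 kcal/mol too high.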